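Start with what sits on the reacting atoms in `C1C[C:7](=[O+:3][O-:4])C1.c1coc(C[NH2:2])c1>>c1coc(C[NH:2][C:7]2([O:3][OH:4])CCC2)c1`. The step drawn here, read from left to right, is an addition of an N-H bond across a carbonyl oxide. The left-hand molecule on the reactant side is that carbonyl oxide, built on a saturated four-membered carbon ring. Its reacting carbon, C7, is a member of the ring and carries a double bond to O3. O3 has a formal plus charge, and O4, the end of the chain, has a formal minus charge. The other reactant is a primary amine. Its nitrogen, N2, carries two hydrogens, one of them H2, and a methylene group that ties it to the second position of a furan ring. The product side holds a single molecule, an amine and a hydroperoxide in one. Two bonds are new there: C7-N2 forms and joins the two reactants, and O4-H2 forms at the end of the oxygen chain. One bond is gone: N2-H2 breaks, which leaves N2 as a secondary amine nitrogen with one hydrogen. C7-O3 drops to a single bond. Both formal charges are gone from the drawing, and C7 is now a saturated carbon that carries the nitrogen and the hydroperoxide oxygen on one centre. Each reaction energy is the difference between the separate, relaxed molecules of the two sides: what the product side has, less what the reactant side has; the level is B3LYP-D3(BJ)/def2-SVP in the gas phase, for geometries and harmonic frequencies too; the class is one in which two molecules become one; 298.15 K, every species an ideal gas at 1 atm; the entropy term means minus the temperature times the entropy of the product side less that of the reactant side, so lost entropy shows as a plus. For this step the calculation gives a reaction energy of -53.0 kcal/mol in electronic energy and of -36.2 kcal/mol in free energy: its correction is +16.8 kcal/mol. +14.0 kcal/mol is the entropy term by itself: two freely moving molecules have become one, which trades translation and rotation for vibration; zero-point energy and thermal enthalpy make up the other +2.8 kcal/mol of the correction. Over 30,148 computed steps of every class in which two molecules become one (up to 28 non-hydrogen atoms), the correction has a median of +18.1 kcal/mol, and four in five lie between +16.0 kcal/mol and +19.8 kcal/mol; for a similar step of a class not counted here the rule by the count of molecules says: add 18.1 kcal/mol to its electronic reaction energy; margin 2.1 kcal/mol. The margin is too narrow for some kinds of joining, though, whose correction is only about 15 kcal/mol. In this class by itself 41 steps are counted: a median correction of +15.8 kcal/mol, with four in five from +13.9 kcal/mol to +17.2 kcal/mol; this step's own correction lies inside that range. To estimate the reaction energy in free energy of a further step of this class, add 15.8 kcal/mol to its electronic reaction energy and allow a margin of 1.9 kcal/mol (how far that range reaches from its median: at least four in five of the counted steps stay within that margin); the margins told here describe the correction's spread, not the reaction energy's accuracy. On this step the rule by the count of molecules gives -34.9 kcal/mol against -36.2 kcal/mol computed: 1.3 kcal/mol apart, inside the count's margin of 2.1 kcal/mol. With the class known, -53.0 kcal/mol plus 15.8 kcal/mol comes to -37.2 kcal/mol, which leaves 1.0 kcal/mol to the computed -36.2 kcal/mol, inside the class's margin of 1.9 kcal/mol; the nearer estimate is the class's.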